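`FC(F)(F)C(F)(F)[c:9]1[cH:2]cc[c:5]([O:4][CH2:7][CH:11]=[CH2:1])[cH:8]1`

Look at the ring carbon C5: it carries the ether oxygen O4, and O4 carries an allyl chain, with C7 on the oxygen, then C11, then the terminal methylene C1. Next to C5 stands C8, a ring carbon with one hydrogen, and on the other side of C8 stands C9, which bears the pentafluoroethyl group. So C8 lies between the oxygen-bearing carbon and the carbon with the fluorinated chain. Here is the whole reaction, with labels on the reacting atoms: `FC(F)(F)C(F)(F)[c:9]1[cH:2]cc[c:5]([O:4][CH2:7][CH:11]=[CH2:1])[cH:8]1>>FC(F)(F)C(F)(F)[C:9]1=[CH:2]C=C[C:5](=[O:4])[C@@H:8]1[CH2:1][CH:11]=[CH2:7]`.

What has to change? Compare the two sides, and you can read it off. C8-C1 forms. O4-C7 breaks. C5-O4 rises to a double bond. In the chain, C7-C11 rises to a double bond and C11-C1 drops to a single bond. In the ring, C2-C9 rises to a double bond, C8-C5 drops to a single bond, and C9-C8 drops to a single bond. C8 keeps its hydrogen and now holds the allyl chain through C1.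

As drawn, from left to right, this step is a Claisen-type [3,3]-sigmatropic rearrangement of an allyl vinyl or allyl aryl ether, sulfide or amine.

The saddle point and the minima on both sides were optimised at B3LYP-D3(BJ)/def2-SVP in the gas phase, and every other level you meet here is a single point on those structures. At that saddle point, six of the eight labelled atoms form a ring with a boat shape, and a bond that changes lies outside it.

How high is the barrier of this step? And how far does that number differ from level to level? Note the convention: unless something else is named, an energy here is an electronic energy at B3LYP-D3(BJ)/def2-SVP in the gas phase and a barrier is counted from the reactant at its lowest located minimum.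

What does each other level do to the barrier? To begin, the calculation finds that in electronic energy in the gas phase, the change from B3LYP-D3(BJ)/def2-SVP to B3LYP/6-31G(d)//B3LYP-D3(BJ)/def2-SVP raises the barrier, counted from the reactant at its lowest located minimum, by 2.2 kcal/mol. With a change of functional on that basis set, the calculation has it that in electronic energy in the gas phase, the change from B3LYP-D3(BJ)/def2-SVP to M06-2X/6-31G(d)//B3LYP-D3(BJ)/def2-SVP raises the barrier, counted from the reactant at its lowest located minimum, by 8.9 kcal/mol. The last level keeps that functional and changes the basis set, and there in electronic energy in the gas phase, the change from B3LYP-D3(BJ)/def2-SVP to M06-2X/def2-TZVP//B3LYP-D3(BJ)/def2-SVP raises the barrier, counted from the reactant at its lowest located minimum, by 9.0 kcal/mol.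

And the barriers themselves? Keeping the structures of the saddle point and of the minima on both sides as B3LYP-D3(BJ)/def2-SVP gave them, the barrier in electronic energy above the reactant at its lowest located minimum in the gas phase is 36.8 kcal/mol at B3LYP-D3(BJ)/def2-SVP, 39.0 kcal/mol at B3LYP/6-31G(d), 45.7 kcal/mol at M06-2X/6-31G(d) and 45.8 kcal/mol at M06-2X/def2-TZVP.

What about the two ends of the step, the reactant and the product? The calculation arrives at a reaction energy that comes to 12.3 kcal/mol in electronic energy between the reactant and the product, each at its lowest located minimum at B3LYP-D3(BJ)/def2-SVP in the gas phase. Next stands a reaction energy that comes to 14.0 kcal/mol in electronic energy between the reactant and the product, each at its lowest located minimum at B3LYP/6-31G(d)//B3LYP-D3(BJ)/def2-SVP in the gas phase. Then comes a reaction energy that comes to 13.8 kcal/mol in electronic energy between the reactant and the product, each at its lowest located minimum at M06-2X/6-31G(d)//B3LYP-D3(BJ)/def2-SVP in the gas phase. Last comes a reaction energy that comes to 15.1 kcal/mol in electronic energy between the reactant and the product, each at its lowest located minimum at M06-2X/def2-TZVP//B3LYP-D3(BJ)/def2-SVP in the gas phase.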